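A careful reader starts with the ring of atoms in which the bonds change, and that ring can only be read from the reaction as drawn: `CCC[CH2:3][S:6][S@:1](C(C)(C)C)=[O:8]>>CCC[CH:3]=[S:6].CC(C)(C)[S:1][OH:8]`. Which atoms belong to it? At the saddle point the reacting atoms form a ring of five atoms: C3, S6, S1, O8 and H3. What has to happen inside that ring can be read from the two sides of the drawing. The H3-C3 bond breaks, the S6-S1 bond breaks, and the H3-O8 bond forms. On the left C3 and S6 share a single bond; on the right C3-S6 rises to a double bond. On the left S1 and O8 share a double bond; on the right S1-O8 drops to a single bond. As drawn, from left to right, this step is a syn elimination of a thiosulfinate over five centres, giving a thiocarbonyl compound and a sulfenic acid.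

Where do the structures come from? The saddle point and the minima on both sides were optimised at B3LYP-D3(BJ)/def2-SVP in the gas phase, and each further level is a single point on those structures. Two questions stay open. How high is the barrier of this step, and how far does that number differ from level to level? The reaction energy needs the same scrutiny. The setting, unless another is named: electronic energy, B3LYP-D3(BJ)/def2-SVP, the gas phase, with a barrier measured from the reactant at its lowest located minimum.

The geometry's own level has to be heard out first, and the calculation finds a 17.2 kcal/mol barrier above the reactant at its lowest located minimum, in electronic energy at B3LYP-D3(BJ)/def2-SVP in the gas phase. For the two sides of the drawing it has an 18.3 kcal/mol reaction energy between the separate, relaxed molecules of the two sides, in electronic energy at B3LYP-D3(BJ)/def2-SVP in the gas phase.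

Can one level be taken alone? A sceptic asks for another, and M06-2X/6-311+G(d,p) is the next to examine. What barrier does it return? The answer is a 20.9 kcal/mol barrier above the reactant at its lowest located minimum, in electronic energy at M06-2X/6-311+G(d,p)//B3LYP-D3(BJ)/def2-SVP in the gas phase. And what of the two sides? Here the calculation has an 11.4 kcal/mol reaction energy between the separate, relaxed molecules of the two sides, in electronic energy at M06-2X/6-311+G(d,p)//B3LYP-D3(BJ)/def2-SVP in the gas phase. How large is the shift in the barrier? Set against B3LYP-D3(BJ)/def2-SVP, M06-2X/6-311+G(d,p)//B3LYP-D3(BJ)/def2-SVP raises the barrier, counted from the reactant at its lowest located minimum, by 3.7 kcal/mol; both barriers are in electronic energy in the gas phase.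

The same questions go to PBE0-D3(BJ)/def2-TZVP, the remaining level. Its barrier comes out as a 25.1 kcal/mol barrier above the reactant at its lowest located minimum, in electronic energy at PBE0-D3(BJ)/def2-TZVP//B3LYP-D3(BJ)/def2-SVP in the gas phase. Its figure for the two sides is a 27.8 kcal/mol reaction energy between the separate, relaxed molecules of the two sides, in electronic energy at PBE0-D3(BJ)/def2-TZVP//B3LYP-D3(BJ)/def2-SVP in the gas phase. What is left to ask is the shift in the barrier once more. Set against B3LYP-D3(BJ)/def2-SVP, PBE0-D3(BJ)/def2-TZVP//B3LYP-D3(BJ)/def2-SVP raises the barrier, counted from the reactant at its lowest located minimum, by 7.9 kcal/mol; both barriers are in electronic energy in the gas phase. Outside that comparison, ωB97M-V/def2-TZVP, which benchmarks usually find more accurate, gives this step a barrier of 27.8 kcal/mol and a reaction energy of +21.3 kcal/mol on the same geometries.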